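Groups on the reacting atoms first, reading the reaction as drawn: `FC(F)(F)/[C:5](=[CH:8]/[C:6](c1ccccc1)=[O:2])[O:9][SiH3:3]>>FC(F)(F)[C:5](/[CH:8]=[C:6](/c1ccccc1)[O:2][SiH3:3])=[O:9]`. As drawn, from left to right, this step is a 1,5-shift of a silyl group between the two oxygens of a silyl enol ether of a 1,3-dicarbonyl compound.

Notes on the reactant. C5 carries the trifluoromethyl group, O9 and a double bond to C8. C8 carries one hydrogen and links C5 to C6. C6 carries the phenyl group and a double bond to O2, so O2 is a carbonyl oxygen with nothing else on it. O9 holds the silyl group: Si3 is bonded to O9 and to three hydrogens. The double bond between C5 and C8 has O9 and C6 on the same side. Reading along the chain gives five atoms, O9, C5, C8, C6, O2, with an oxygen at each end. The trifluoromethyl group is on the carbon next to O9, and the phenyl group is on the carbon next to O2. Hydrogen on C8 is the only substituent in the middle of the chain.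

In the product, O2-Si3 is the new bond and O9-Si3 is lost. All four bonds of the chain change: C5-O9 rises to a double bond, C8-C5 drops to a single bond, C6-C8 rises to a double bond, and O2-C6 drops to a single bond. C5 now bears the trifluoromethyl group and a carbonyl oxygen, while C6 bears the phenyl group and the silylated oxygen. C5 and O2 are on the same side of the new double bond.

Geometries from B3LYP-D3(BJ)/def2-SVP; on them electronic energies in the gas phase, barriers from the reactant at its lowest located minimum. This step's barrier is 7.4 kcal/mol at M06-2X/def2-TZVP and 6.5 kcal/mol at ωB97M-V/def2-TZVP: it moves by -0.9 kcal/mol. Its class, 96 steps computed alike, has a median of -1.3 kcal/mol for that change, with eight of ten from -1.8 kcal/mol to -0.6 kcal/mol: this step lies inside that span. For a next step of this class computed alike: add the class's median to the barrier at M06-2X/def2-TZVP and allow for 0.7 kcal/mol: in eight of ten or more of these steps the sum lay that near the barrier at ωB97M-V/def2-TZVP. For this step too the sum came within the allowance: 6.1 kcal/mol, 0.4 kcal/mol from its barrier at ωB97M-V/def2-TZVP; without the median added the miss is 0.9 kcal/mol; this step is one of the 96 steps counted.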